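How long are the four bonds to the two moving hydrogens at the transition state of this step? Let us put the structures on the board: `O([C@]([C@@]1(O[C@H]([C@@H](CO)O)[C@](O)([C@@H]1O)CO)C[C@@H](C(=O)O)N)([NH+:5]1CCCC1)[O-:3])C.[nH:9]1[c:4](cccc1)=[O:2]>>[C@@H](C[C@@]1([C@@](OC)([N:5]2CCCC2)[OH:3])O[C@H]([C@@H](CO)O)[C@]([C@@H]1O)(CO)O)(N)C(=O)O.[n:9]1[c:4](cccc1)[OH:2]`. In kind, the step is a proton relay by way of 2-pyridone that turns a zwitterionic tetrahedral adduct into the neutral one.

We begin with the substrate. One carbon bears a methoxy group, the oxygen O3, the ring nitrogen N5 and an oxygen-containing ring. O3 carries the formal negative charge, N5 carries the formal positive charge, and H5 sits on N5. In the pyridone, H9 sits on N9, and O2 is doubly bonded to C4, the ring carbon next to N9. On the right of the arrow, both formal charges are gone: O3 bears the former H9, N5 bears no hydrogen, and O2 bears the former H5. So two bonds form, O3-H9 and H5-O2, and two break, N5-H5 and N9-H9. O2-C4 drops to a single bond.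

Three questions stand on the board. Where is H9 between N9 and O3 at the saddle point? Where is H5 between N5 and O2? And how much double-bond character does O2-C4 keep there?

In the reactant we have N5-H5 of length 1.04 Å at the reactant end and N9-H9 measuring 1.04 Å at the path's reactant end. Now the saddle point, which has an O3-H9 separation of 1.08 Å and H5-O2 at 1.30 Å and N5-H5 at 1.20 Å and N9-H9 at 1.45 Å at the saddle. Throughout, the Wiberg bond orders come from GFN2-xTB. Around H9 we find an O3-H9 bond order of 0.61 in the transition structure and an N9-H9 bond order of 0.25. Around H5 we find an N5-H5 bond order of 0.53 and an H5-O2 bond order of 0.35. In the pyridone ring we see an O2-C4 bond order of 1.31. On the product side, the two new bonds show O3-H9 at 1.00 Å at the product end of the path and H5-O2 measuring 1.00 Å in the path's last minimum.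

How high does the barrier lie, and where does the step finish? For the energies, gas-phase free energy (298 K and 1 atm, low modes after Grimme) is meant, measured from the minimum on the reactant side, unless said otherwise; at the reactant end the molecules form a single complex. The source of both geometries and energies is the neural network potential OrbMol v2. The computation finds a 4.3 kcal/mol barrier. For the step as a whole we have a reaction energy of 3.0 kcal/mol from one end of the path to the other, where the products stay together as one complex. The path began from one starting conformer. The potential was trained to match ωB97M-V/def2-TZVPD. One shift fitted to DFT on steps of this kind lowered the energy of the saddle point by three tenths of a kcal/mol.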